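I begin with what the forecaster could see. It had the structures and the bonds that change. It had no energy, no distance and no bond order from the calculation. I write the step down first: `C1CC[C@@H]2[C@H]1[C@H]1[N:5](CCC[CH2:6][Br:8])C[C@@H]2c2c(N)cccc21>>C1CC[CH2:6][N+:5]21[C@@H]1[C@@H]3[C@@H](CCC3)[C@@H](c3c1cccc3N)C2.[Br-:8]`.

I read the left side. N5 sits in the ring frame and carries a four-carbon chain. The chain ends in C6, and C6 bears Br8. On the right side Br8 stands alone as bromide, and N5 carries a positive charge. The product holds a new five-membered ring. N5-C6 forms and C6-Br8 breaks. The change drawn is a displacement of bromide by an amine of the same chain, which closes a ring.

Now the forecaster's reasoning, step by step. The forecaster expected charge to separate between the two ends of the reacting axis. It reasoned that only the attraction between the ammonium centre and the departing bromide would help against that cost. It expected the short tether to bend the approach at C6 away from a straight line. The forecaster judged that this bending would cost some energy. It thought the tether would offset the better nucleophilicity of a tertiary amine. Freezing the chain should add a small free-energy penalty on top. For the geometry, the forecaster reasoned that charge separation would demand a strong stretch of the carbon-bromine bond. It expected the nitrogen-carbon bond to be fairly advanced at the saddle point. That bond should remain clearly longer than in the product.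

I leave the reasoning there and turn to the calculation. Both geometries and energies stem from OrbMol v2 (a neural network potential). Barriers count from the minimum at the start of the path, as gas-phase free energy (Grimme's treatment of low modes, 1 atm and 298 K), if nothing else is said.

I take the balance of the step first. The two sides differ by a -0.4 kcal/mol reaction energy, from one end of the path to the other, with the products together as an ion pair.

Now the height of the climb. The calculation puts it at a barrier of 23.8 kcal/mol. The blind forecast of 26.0 kcal/mol for the barrier was 2.2 kcal/mol too high. One initial conformer underlies the barrier.

Next I look at the two changing bonds in the one picture of the saddle point. GFN2-xTB gave the Wiberg bond orders. The transition state has a bond order of 0.33 for N5-C6 at the saddle point and a bond order of 0.56 for C6-Br8.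

I go to the distances, and I commit to one bond at a time. In the product I find N5-C6 measuring 1.51 Å at the end of the path. The computed saddle point has N5-C6 at 2.02 Å in the transition state. The guess of 2.03 Å for N5-C6 came out 0.01 Å too long.

Last comes the bond to bromine. The reactant has C6-Br8 measuring 1.95 Å at the path's start. The saddle point shows C6-Br8 of length 2.47 Å at the saddle. The guess of 2.52 Å for C6-Br8 lay 0.05 Å too long. The potential was trained to match ωB97M-V with def2-TZVPD.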